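`C[N-:1][N+:2]#[C:5]C(F)(F)F.C/[CH:8]=[CH:9]/C=O`

A methyl group sits on N1 and a trifluoromethyl group on C5 of `C[N-:1][N+:2]#[C:5]C(F)(F)F`, while a methyl group sits on C8 and an aldehyde group on C9 of `C/[CH:8]=[CH:9]/C=O`. The product side is the single molecule `C[N:1]1[N:2]=[C:5](C(F)(F)F)[C@@H:8](C)[C@@H:9]1C=O`. As drawn, from left to right, this step is a 1,3-dipolar cycloaddition of a nitrile imine to an alkene.

In the nitrile imine, N1 carries the formal negative charge, N2 carries the formal positive charge, and N2 is triple-bonded to C5. In the alkene, C8 and C9 each hold one hydrogen and share a double bond, with the methyl group and the aldehyde group drawn trans across it. The product is neutral, with no formal charges, and has a five-membered ring made of N1, N2, C5, C8 and C9. Two bonds are new: C5-C8 joins the carbon bearing the trifluoromethyl group to the carbon bearing the methyl group, and N1-C9 joins the methylated nitrogen to the carbon bearing the aldehyde group. C8-C9 drops to a single bond. The carbon-nitrogen triple bond of the nitrile imine becomes the double bond of the ring. C8 and C9 are stereocentres in the product.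

A reaction energy is the difference between the separate, relaxed molecules of the two sides; the comparison is of electronic energies in the gas phase; only the level of the energy changes: the geometries are those of B3LYP-D3(BJ)/def2-SVP. This step's reaction energy is -65.7 kcal/mol at M06-2X/def2-TZVP and -69.3 kcal/mol at ωB97M-V/def2-TZVP; that is a shift of -3.6 kcal/mol. Among the 323 steps counted for this class, shifts run from -4.1 kcal/mol to -2.9 kcal/mol in eight cases of ten, with a median of -3.4 kcal/mol; this step is among those counted and lies inside that span. On a further step of the class, take 3.4 kcal/mol off the value at M06-2X/def2-TZVP, and the result estimates its reaction energy at ωB97M-V/def2-TZVP, with a margin of 0.7 kcal/mol, that span's farthest reach from its median; that margin is on the change of level alone. For this step the rule yields -65.7 kcal/mol less 3.4 kcal/mol, that is -69.1 kcal/mol; the value computed at ωB97M-V/def2-TZVP is -69.3 kcal/mol, 0.2 kcal/mol away, inside the margin.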